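`[BH3-:1][NH3+:8].Clc1ccc([C:4](C2CC2)=[O:3])cc1`

C4 of the ketone carries a cyclopropyl group and a para-chlorophenyl ring, and it is double-bonded to O3. In the other molecule B1 is bonded to N8, H1 sits on B1, and H8 sits on N8. The step as drawn is `[BH3-:1][NH3+:8].Clc1ccc([C:4](C2CC2)=[O:3])cc1>>[BH2:1][NH2:8].Clc1ccc([C@@H:4](C2CC2)[OH:3])cc1`.

As drawn, from left to right, this step is a transfer of two hydrogens from an amine borane to a carbonyl group.

Which bonds change? H1-C4 and H8-O3 form, while B1-H1 and H8-N8 break. C4-O3 drops to a single bond.

How high should the climb be? The forecaster reasoned that the aryl ring and the cyclopropyl group would both stabilise the ketone. Both effects should be given up as C4 becomes tetrahedral, and that should raise the barrier above that of a simple dialkyl ketone. The para chlorine was thought to nudge C4 back toward being electrophilic.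

Should the step release energy? The forecaster reasoned that trading the carbonyl double bond for a carbon-hydrogen and an oxygen-hydrogen bond should release energy, while converting the boron-nitrogen partner should cost energy. It expected the lost conjugation in the alcohol to trim the gain. The forecaster concluded that the step should release energy on balance.

Now the energies: barriers are counted from the separated molecules; unless something else is named they are given in electronic energy, in the gas phase, at ωB97M-V/def2-TZVP//B3LYP-D3(BJ)/def2-SVP. The calculation gives a barrier of 8.5 kcal/mol in electronic energy above the separated molecules at ωB97M-V/def2-TZVP//B3LYP-D3(BJ)/def2-SVP in the gas phase. Concerning the height of this saddle point, the blind forecast of 27.0 kcal/mol for the barrier in electronic energy above the separated molecules at ωB97M-V/def2-TZVP//B3LYP-D3(BJ)/def2-SVP in the gas phase lies 18.5 kcal/mol over the calculated value.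

How does this figure read in other kinds of energy? Zero-point energy comes first, and the step then shows a barrier of 7.1 kcal/mol in electronic energy with zero-point energy above the separated molecules at ωB97M-V/def2-TZVP//B3LYP-D3(BJ)/def2-SVP in the gas phase. Enthalpy comes next, with a barrier of 6.2 kcal/mol in enthalpy above the separated molecules at ωB97M-V/def2-TZVP//B3LYP-D3(BJ)/def2-SVP in the gas phase. The harmonic free energy brings a barrier of 18.5 kcal/mol in free energy (harmonic, 1 atm) above the separated molecules at ωB97M-V/def2-TZVP//B3LYP-D3(BJ)/def2-SVP in the gas phase.

What of the soft vibrations? The treatment of low modes after Grimme gives each vibration an entropy between that of a harmonic oscillator and that of a free rotor, closer to the rotor the softer the vibration, while zero-point energy and enthalpy stay harmonic. This treatment yields a barrier of 19.0 kcal/mol in free energy (low modes after Grimme, 1 atm) above the separated molecules at ωB97M-V/def2-TZVP//B3LYP-D3(BJ)/def2-SVP in the gas phase.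

What does the standard state do? The harmonic treatment then has a barrier of 16.6 kcal/mol in free energy (harmonic, 1 M) above the separated molecules at ωB97M-V/def2-TZVP//B3LYP-D3(BJ)/def2-SVP in the gas phase. The treatment of the low modes then has a barrier of 17.1 kcal/mol in free energy (low modes after Grimme, 1 M) above the separated molecules at ωB97M-V/def2-TZVP//B3LYP-D3(BJ)/def2-SVP in the gas phase.

Where does the step lead? The path has a reaction energy of -11.6 kcal/mol in electronic energy between the minima at the two ends of the path at ωB97M-V/def2-TZVP//B3LYP-D3(BJ)/def2-SVP in the gas phase. The same path also carries a reaction energy of -8.8 kcal/mol in electronic energy between the minima at the two ends of the path at B3LYP-D3(BJ)/def2-SVP in the gas phase. The two sides show a reaction energy of -16.3 kcal/mol in electronic energy between the separate, relaxed molecules of the two sides at ωB97M-V/def2-TZVP//B3LYP-D3(BJ)/def2-SVP in the gas phase. The blind forecast of -15.0 kcal/mol for the reaction energy in electronic energy between the separate, relaxed molecules of the two sides at ωB97M-V/def2-TZVP//B3LYP-D3(BJ)/def2-SVP in the gas phase lies 1.3 kcal/mol over the calculated value and counts as a hit.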